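The structures as drawn already place the groups: `Cl[C:2]1=[CH:4]C[CH:7]=[CH:6]1.C/[N:3]=[CH:8]/C1CC1>>C[N:3]1[C@@H:4]2C[C@@H:7]([CH:6]=[C:2]2Cl)[C@@H:8]1C1CC1`. The imine carries a methyl group on N3 and a cyclopropyl ring on C8. In the other member of the pair a pentafluorophenyl group takes the place on C8, and nothing else differs. The chlorine of the diene ring stands on C2, and the ends of the diene unit are C4 and C7. C7-C8 and C4-N3 form, so the varied group sits directly on an atom that gains a bond. C6-C2 rises to a double bond, while C2-C4, C7-C6 and C8-N3 each drop to a single bond. In the drawn product, C4, C2, C6, C7, C8 and N3 make up a six-membered ring.

The forecaster thought the diene reasonably electron-rich, so the barrier should fall as the imine became more electron-poor. The forecaster reasoned that the pentafluorophenyl group would pull electron density from C8 and N3. The cyclopropyl group was thought to be a weak donor that would slow the addition. The fluorinated ring might also gain attractive contact with the diene. The forecaster expected the pentafluorophenyl member to have the lower barrier, and it guessed the size of the gap as well.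

Here the level is ωB97M-V/def2-TZVP//B3LYP-D3(BJ)/def2-SVP in the gas phase, energies are told in electronic energy and a barrier is measured from the separated molecules, save where something else is named. The blind forecast that the pentafluorophenyl member would have the lower barrier holds: the barrier in electronic energy above the separated molecules at ωB97M-V/def2-TZVP//B3LYP-D3(BJ)/def2-SVP in the gas phase for the pentafluorophenyl member, 21.2 kcal/mol, is lower than that for the cyclopropyl member, 25.2 kcal/mol. On the size of the difference, the blind forecast of 4.0 kcal/mol for the gap by which the pentafluorophenyl member would lie below the other, both barriers taken in electronic energy above the separated molecules at ωB97M-V/def2-TZVP//B3LYP-D3(BJ)/def2-SVP in the gas phase, came out exactly right, which counts as a hit. In the calculation, the barrier in electronic energy above the separated molecules at ωB97M-V/def2-TZVP//B3LYP-D3(BJ)/def2-SVP in the gas phase of the cyclopropyl member lies 4.0 kcal/mol above that of the pentafluorophenyl member.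

What do the two transition states look like? By bond order is meant the Wiberg bond order in the IAO basis, by charge the IAO charge, at B3LYP-D3(BJ)/def2-SVP. Start with the bond that closes on the varied carbon: the share of its change in bond order that C7-C8 has made at the transition state of the pentafluorophenyl member, 36%, is smaller than that at the transition state of the cyclopropyl member, 45%. At the nitrogen end, C4-N3 has covered 50% of the way to its product bond order at the transition state of the pentafluorophenyl member, and C4-N3 has covered 45% of the way to its product bond order at the transition state of the cyclopropyl member. Within the cyclopropyl member, C7-C8 and C4-N3 are about equally far along at the transition state of the cyclopropyl member. Along the path as a whole, the transition state is central in both members.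

The two imine atoms come next. At the carbon, the charge on C8 at the transition state of the cyclopropyl member, 0.00 e, is more positive than that at the transition state of the pentafluorophenyl member, -0.04 e. At the nitrogen, the charge on N3 at the transition state of the cyclopropyl member, -0.29 e, is more negative than that at the transition state of the pentafluorophenyl member, -0.25 e. On the diene side, the two members are about the same in the charge on C7 and the charge on C4, all at the transition state.

At the product end of the path, the reaction energy in electronic energy between the separate, relaxed molecules of the two sides at ωB97M-V/def2-TZVP//B3LYP-D3(BJ)/def2-SVP in the gas phase for the pentafluorophenyl member, -19.5 kcal/mol, is lower than that for the cyclopropyl member, -18.0 kcal/mol. A closing comparison returns to the barriers: the barrier in electronic energy above the separated molecules at B3LYP-D3(BJ)/def2-SVP in the gas phase for the cyclopropyl member, 20.1 kcal/mol, is higher than that for the pentafluorophenyl member, 15.3 kcal/mol.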